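Start with what the drawing of `C[Se@:5](=[O:1])[C@:8]1(CC#N)CCCCC[CH2:9]1>>C[Se:5][OH:1].N#CC[C:8]1=[CH:9]CCCCC1` shows. C8 sits in a seven-membered ring and carries Se5, the cyanomethyl group and two ring arms. Se5 bears a methyl group and the oxygen O1. Next to C8 stands the ring carbon C9, which holds H9.

Which bonds have to change? H9-O1 forms, H9-C9 breaks and C8-Se5 breaks, while C9-C8 rises to a double bond and Se5-O1 drops to a single bond. At the transition state the reacting atoms form a ring of five atoms.

The step drawn here, read from left to right, is a selenoxide syn elimination.

What might one conclude from the structures alone? The forecaster reasoned that one cyclic arrangement would carry all the bond changes and that nothing from outside would be needed. It expected no charges to be created. The forecaster thought that the carbon-selenium bond at C8 would be weak and that the ring would present H9 to O1 cheaply. It reasoned that these features would keep the barrier down. The forecaster reasoned that the reaction would be clearly downhill since a weak carbon-selenium bond and a carbon-hydrogen bond would give way to a strong oxygen-hydrogen bond and a carbon-carbon pi bond.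

A barrier means nothing until its terms are fixed, and here unless something else is named, barriers are counted from the reactant at its lowest located minimum and given in electronic energy, in the gas phase, at ωB97M-V/def2-TZVP//B3LYP-D3(BJ)/def2-SVP. How high is the saddle point on those terms? The calculation gives a 21.1 kcal/mol barrier in electronic energy above the reactant at its lowest located minimum at ωB97M-V/def2-TZVP//B3LYP-D3(BJ)/def2-SVP in the gas phase. As to that height, the blind forecast of 18.0 kcal/mol for the barrier in electronic energy above the reactant at its lowest located minimum at ωB97M-V/def2-TZVP//B3LYP-D3(BJ)/def2-SVP in the gas phase turned out 3.1 kcal/mol too low.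

But a bare electronic energy leaves out the vibrations, so what do they contribute? With them the same saddle point stands at a 17.4 kcal/mol barrier in electronic energy with zero-point energy above the reactant at its lowest located minimum at ωB97M-V/def2-TZVP//B3LYP-D3(BJ)/def2-SVP in the gas phase.

Enthalpy is the next question. The enthalpy of activation is the difference in enthalpy between the transition state and the reactant, the heat taken up at constant pressure on reaching the saddle point. For this step the calculation has a 17.4 kcal/mol barrier in enthalpy above the reactant at its lowest located minimum at ωB97M-V/def2-TZVP//B3LYP-D3(BJ)/def2-SVP in the gas phase.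

What remains once free energy is asked for? The harmonic treatment gives a 17.1 kcal/mol barrier in free energy (harmonic, 1 atm) above the reactant at its lowest located minimum at ωB97M-V/def2-TZVP//B3LYP-D3(BJ)/def2-SVP in the gas phase. How much hangs on the low modes? Treated after Grimme, they give a 17.2 kcal/mol barrier in free energy (low modes after Grimme, 1 atm) above the reactant at its lowest located minimum at ωB97M-V/def2-TZVP//B3LYP-D3(BJ)/def2-SVP in the gas phase.

The standard state is still open. The harmonic treatment now yields a 17.1 kcal/mol barrier in free energy (harmonic, 1 M) above the reactant at its lowest located minimum at ωB97M-V/def2-TZVP//B3LYP-D3(BJ)/def2-SVP in the gas phase. The Grimme treatment yields a 17.2 kcal/mol barrier in free energy (low modes after Grimme, 1 M) above the reactant at its lowest located minimum at ωB97M-V/def2-TZVP//B3LYP-D3(BJ)/def2-SVP in the gas phase.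

And how much depends on the electronic method, with the structures left as they are? On the geometries optimised at B3LYP-D3(BJ)/def2-SVP, the saddle point's and those of the minima on both sides, the barrier in electronic energy above the reactant at its lowest located minimum in the gas phase comes to 13.4 kcal/mol at B3LYP-D3(BJ)/def2-SVP, 15.6 kcal/mol at B3LYP-D3(BJ)/6-31G(d), 21.3 kcal/mol at ωB97X-D/def2-TZVP and 21.1 kcal/mol at ωB97M-V/def2-TZVP. Taken one at a time, in electronic energy in the gas phase, the change from B3LYP-D3(BJ)/def2-SVP to B3LYP-D3(BJ)/6-31G(d)//B3LYP-D3(BJ)/def2-SVP raises the barrier, counted from the reactant at its lowest located minimum, by 2.2 kcal/mol. Likewise, in electronic energy in the gas phase, the change from B3LYP-D3(BJ)/def2-SVP to ωB97X-D/def2-TZVP//B3LYP-D3(BJ)/def2-SVP raises the barrier, counted from the reactant at its lowest located minimum, by 7.9 kcal/mol.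

Where does the step lead? The path has a reaction energy that comes to -8.0 kcal/mol in electronic energy between the minima at the two ends of the path at ωB97M-V/def2-TZVP//B3LYP-D3(BJ)/def2-SVP in the gas phase. The same path has a reaction energy that comes to -11.9 kcal/mol in electronic energy between the minima at the two ends of the path at B3LYP-D3(BJ)/def2-SVP in the gas phase. The step also carries a reaction energy that comes to -1.6 kcal/mol in electronic energy between the separate, relaxed molecules of the two sides at ωB97M-V/def2-TZVP//B3LYP-D3(BJ)/def2-SVP in the gas phase. The blind forecast of -13.0 kcal/mol for the reaction energy in electronic energy between the separate, relaxed molecules of the two sides at ωB97M-V/def2-TZVP//B3LYP-D3(BJ)/def2-SVP in the gas phase turned out 11.4 kcal/mol too low.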